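I start with what is drawn. The reactant `CC[c:3]1o[cH:4][c:7](N)[cH:8]1` is a five-membered ring with one oxygen. C3 and C4 are the two carbons next to that oxygen. C3 bears the ethyl group. C4 bears a hydrogen. C7 bears the amino group and is bonded to C4. C8 bears a hydrogen and links C7 to C3.

The product is `CC[C:3]12O[CH:4]1[C:7](N)=[CH:8]2`. Here C3-C4 forms as a new bond across the ring. That gives a three-membered ring with the oxygen and a four-membered ring through C7 and C8, and the two rings share one edge. In the drawing the one remaining double bond lies between C7 and C8.

What would one expect from the structures alone? The forecaster reasoned that the delocalised system of the ring would have to be given up. It thought that two small fused rings would put the product very high in energy. The forecaster argued that the transition state should already have C3 and C4 close, and that it should look like the product. That position was its guess. It expected the ethyl group to give no relief. It thought that the amino group would help both ends alike. The forecaster pictured one motion with no intermediate, so the path should have a single stage. Its barrier guess was the kind it thought usual for closing such a ring into a fused bicycle.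

Now I walk the path. I fix my conventions: the level is B3LYP-D3(BJ)/def2-SVP in the gas phase and the energies are given in electronic energy, unless something else is named; a barrier is counted from the minimum at the reactant end of the path. One more definition: bond orders are Wiberg bond orders in the IAO basis.

I want the top of the climb. The path's own level shows a barrier of 92.0 kcal/mol in electronic energy above the minimum at the reactant end of the path at B3LYP-D3(BJ)/def2-SVP in the gas phase. A single-point energy on the same geometry shows a barrier of 89.8 kcal/mol in electronic energy above the minimum at the reactant end of the path at ωB97M-V/def2-TZVP//B3LYP-D3(BJ)/def2-SVP in the gas phase. About the height: the blind forecast of 65.0 kcal/mol for the barrier in electronic energy above the minimum at the reactant end of the path at B3LYP-D3(BJ)/def2-SVP in the gas phase was 27.0 kcal/mol too low.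

Where does that top sit among the bond changes? The blind forecast that the transition state would be late does not hold: judged by how far the bond changes have come, the transition state is early.

I move on and watch the gap between the two carbons beside the oxygen. Past the top, at 53% of the stretch of the path in which the bonds change the electronic energy at B3LYP-D3(BJ)/def2-SVP in the gas phase is 88.0 kcal/mol above the minimum at the reactant end of the path, with C3-C4 at 1.80 Å (bond order 0.70).

What is left to look at? The same contact, close to the product end of the stretch. There, at 96% of that stretch the energy is 69.7 kcal/mol, with C3-C4 at 1.56 Å (bond order 0.90).

Last question: how many stages does the path have? The blind forecast that the path would run in one stage holds: the path runs in one stage.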